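How far along its path does the saddle point of this step lie, and how does that compare with other steps of its kind?

Let us begin at the reactant end of the path, before any bond has started to change, and read the step from its structures: `F[CH:9](F)[N+:4]#[C-:5]>>F[CH:9](F)[C:5]#[N:4]`. As drawn, from left to right, this step is a rearrangement of an isocyanide to a nitrile.

At that end stands difluoromethyl isocyanide, `[C-:5]#[N+:4][CH:9](F)F`. C9 carries two fluorine atoms and one hydrogen atom, and it has a bond to N4. N4 is joined to C5 by a triple bond, and C5 is the end of the chain, with N4 as its one neighbour. The drawing gives N4 a formal positive charge and C5 a formal negative charge.

At the other end stands difluoroacetonitrile, `[N:4]#[C:5][CH:9](F)F`. C9 carries the same two fluorine atoms and the same hydrogen atom, but now it has a bond to C5. C5 sits in the middle of the chain, and N4 is the end, with C5 as its one neighbour. Neither of these two atoms bears a formal charge as drawn. The two structures contain the same atoms in a different order, and neither contains a ring.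

Now take the reacting atoms one at a time. There are three of them: C9, N4 and C5. N4 starts with two neighbours, C9 and C5, and ends with one. C5 starts with one neighbour and ends with two, C9 and N4. C9 keeps its count of neighbours and exchanges one of them. The link between N4 and C5 is drawn as a triple bond on both sides.

Comparing the two drawings gives the bonds that must change. C9-C5 forms, joining C9 to the atom that began as the end of the chain. C9-N4 breaks, and N4 is left bonded to C5 alone. One bond forms and one breaks, and both belong to C9. The fluorine atoms stand directly on that carbon, and they travel with it, as does the hydrogen atom. N4 and C5 bear no group of their own. Along the path the whole difluoromethyl group passes from N4 to C5, with C9-N4 breaking and C9-C5 forming in the same step.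

Counted from the minimum at the reactant end of the path, the energies are electronic, at B3LYP-D3(BJ)/def2-SVP in the gas phase; how far a bond has come is measured by the share made of its change in Wiberg bond order from end to end of the path. This step's barrier is 49.2 kcal/mol and its reaction energy -12.5 kcal/mol. At the saddle point C9-C5 measures 1.85 Å (bond order 0.50) and C9-N4 measures 1.94 Å (bond order 0.38). The 195 steps of its class, computed alike, have a median of 61% for how far the two forming and breaking bonds have come at the saddle point, and eight of ten lie between 53% and 62%; here it is 56% on the mean: this step lies inside that span. Three classes, computed alike and ordered by their median reaction energies, each with that median and, behind it, the median of how far the bonds have come at its saddle points: a 1,3-dipolar cycloaddition of a nitrile ylide to an alkene, 166 steps: -61.9 kcal/mol, 23%; this step's class, 195 steps: -19.3 kcal/mol, 61%; an azide-tetrazole ring closure, 382 steps: +0.9 kcal/mol, 36%. Eight of ten or more of the steps of this step's class keep within 8 points of its median; allow for as much on a next step of the class. At the more reliable ωB97M-V/def2-TZVP the median reaction energy for the 1,3-dipolar cycloaddition of a nitrile ylide to an alkene would be about -70 kcal/mol in place of -61.9 kcal/mol. At ωB97M-V/def2-TZVP the median reaction energy for the azide-tetrazole ring closure would be about -5 kcal/mol in place of +0.9 kcal/mol, so over half of the steps counted for it are downhill, not uphill.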